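Start with the drawing, the one thing here that needs no calculation: `[CH2:9]=[CH:5][CH:3]=[CH2:4].c1coc(C[CH:1]=[O:6])c1>>c1coc(C[C@H:1]2[CH2:9][CH:5]=[CH:3][CH2:4][O:6]2)c1`. What sits on the reacting atoms? In the diene `[CH2:9]=[CH:5][CH:3]=[CH2:4]` the two ends, C9 and C4, carry hydrogen and nothing else, and each is joined to an inner carbon, C5 and C3 in turn. The aldehyde `c1coc(C[CH:1]=[O:6])c1` brings C1 and O6. C1 carries one hydrogen and a methylene group, and that methylene leads on to a furan ring, at the ring carbon next to the ring oxygen. The furan ring therefore stands one atom away from C1.

Which bonds must change? C9-C1 forms and C4-O6 forms, and a six-membered ring closes. C1-O6 drops to a single bond, C9-C5 drops to a single bond and C3-C4 drops to a single bond, while C5-C3 rises to a double bond.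

Where, then, is the fork? The two paths make the same two bonds and go by different names. The exo path ends in `[CH:3]1=[CH:5][CH2:9][C@H:1](Cc2ccco2)[O:6][CH2:4]1`, the endo path in `[CH:3]1=[CH:5][CH2:9][C@@H:1](Cc2ccco2)[O:6][CH2:4]1`, but these two drawings are mirror images and the hand drawn is arbitrary, since each path gives both enantiomers.

What might separate two paths that share every bond? The forecaster reasoned that the saturated methylene on C1 would offer the diene no electronic overlap. It expected any contact of the furan ring with the diene to be a matter of geometry alone. The endo arrangement should feel some repulsion from the inner diene hydrogens. The forecaster thought that the furan ring could also gain attractive contact with the diene there. The exo arrangement should have less of the repulsion and less of the contact. The forecaster judged that these effects would largely cancel and that the two barriers would come out about the same.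

The level is ωB97M-V/def2-TZVP//B3LYP-D3(BJ)/def2-SVP in the gas phase, the energies are given in electronic energy and a barrier is counted from the separated molecules, unless something else is named. The blind forecast that the two barriers would come out about the same does not hold: the barrier in electronic energy above the separated molecules at ωB97M-V/def2-TZVP//B3LYP-D3(BJ)/def2-SVP in the gas phase on the exo path, 24.7 kcal/mol, is higher than that on the endo path, 23.2 kcal/mol. On the size of the separation, the blind forecast of 0.4 kcal/mol for the gap between the two barriers in electronic energy above the separated molecules at ωB97M-V/def2-TZVP//B3LYP-D3(BJ)/def2-SVP in the gas phase came out 1.1 kcal/mol too small.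

What does the comparison come to, path against path? The barrier in electronic energy above the separated molecules at ωB97M-V/def2-TZVP//B3LYP-D3(BJ)/def2-SVP in the gas phase of the exo path lies 1.5 kcal/mol above that of the endo path, and the endo path is favoured over the exo path, of the paths computed.

Those are two heights, and a sceptic wants to see the saddle points behind them. One term needs fixing for that. By bond order is meant the Wiberg bond order in the IAO basis, at B3LYP-D3(BJ)/def2-SVP. Where on its path does each transition state stand? The transition state is central in both paths.

Do the two paths differ in what has happened to C9-C1 and C4-O6 by that point? The two paths are about the same in the mean share of their change in bond order that the two forming bonds have made, the share of its change in bond order that C9-C1 has made, the share of its change in bond order that C4-O6 has made and the synchronicity, all at the transition state.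

Does the product side separate the paths, then? The two paths give the same racemic product, and the energy of the whole reaction is the number to ask for. The reaction energy in electronic energy between the separate, relaxed molecules of the two sides at ωB97M-V/def2-TZVP//B3LYP-D3(BJ)/def2-SVP in the gas phase on the endo path, -29.4 kcal/mol, and that on the exo path, -29.4 kcal/mol, are about the same.

One check remains: what do the barriers look like at the level that supplied the geometries? The barrier in electronic energy above the separated molecules at B3LYP-D3(BJ)/def2-SVP in the gas phase on the endo path, 18.3 kcal/mol, is lower than that on the exo path, 19.4 kcal/mol.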